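One group is all that separates these two reactions, so let's start there. The aldehyde `CN(C)C(=O)CC=O` carries a dimethylcarbamoyl group on its methylene carbon, and the aldehyde `O=CCF` carries a fluorine on that position. Each of them meets the furan `CO[c:7]1[cH:3][cH:8]o[cH:2]1`, with its methoxy group on C7.

Now follow the labels in the drawn reaction of the dimethylcarbamoyl member: `CO[c:7]1[cH:3][cH:8]o[cH:2]1.CN(C)C(=O)C[CH:1]=[O:6]>>CO[C:7]1=[CH:3][C@H:8]2O[C@@H:2]1[O:6][C@@H:1]2CC(=O)N(C)C`. You can see two bonds form. C8 of the furan bonds to the aldehyde carbon C1, and C2 bonds to the aldehyde oxygen O6. C1 and O6 thus become a bridge spanning C8 and C2. The furan oxygen stays bonded to C2 and C8, and C2 ends up carrying two oxygens. In the product, C3-C7 rises to a double bond and C1-O6 drops to a single bond. The fluoro member is labelled the same way.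

Where does the changed group sit? Its methylene carbon is bonded to C1, an atom that gains a bond, and that methylene carbon itself gains none. The group is next to the reacting atoms, one atom removed from them.

So you have three open questions. Does the swap touch the barrier? Does it touch the balance between the two new bonds? Does it touch the energy at the end of the step?

What follows is electronic energy at ωB97M-V/def2-TZVP on geometries from B3LYP-D3(BJ)/def2-SVP in the gas phase, with each barrier counted from the separated molecules, wherever nothing else is named. In the calculation, from the fluoro member to the dimethylcarbamoyl member the barrier in electronic energy above the separated molecules at ωB97M-V/def2-TZVP//B3LYP-D3(BJ)/def2-SVP in the gas phase goes up by 1.7 kcal/mol, from 20.9 kcal/mol to 22.6 kcal/mol.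

Now look at each transition state in turn. Each has its reacting atoms in a ring of six atoms, and its shape is exo. By bond order is meant the Wiberg bond order in the IAO basis, at B3LYP-D3(BJ)/def2-SVP. C1 is the reacting atom beside the changed group. The bond to ask about is C8-C1, and then C2-O6.

How do these two stand in the fluoro member? Here, at the transition state of the fluoro member, C8-C1 is further along than C2-O6. And in the dimethylcarbamoyl member? Here too, C8-C1 is further along than C2-O6 at the transition state of the dimethylcarbamoyl member.

Where on the path does each saddle point stand? Going by the computed structures, the transition state is central in both members.

How far has each bond come, and how evenly do the two move? For these, the two members are about the same in the mean share of their change in bond order that the two forming bonds have made, the share of its change in bond order that C8-C1 has made, the share of its change in bond order that C2-O6 has made and the synchronicity, all at the transition state.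

Where does the step end? Both paths close the bridged product, and the reaction energy in electronic energy between the separate, relaxed molecules of the two sides at ωB97M-V/def2-TZVP//B3LYP-D3(BJ)/def2-SVP in the gas phase for the fluoro member, -7.5 kcal/mol, is lower than that for the dimethylcarbamoyl member, -5.8 kcal/mol.

One last look at the barriers, now on the method that produced the geometries. The barrier in electronic energy above the separated molecules at B3LYP-D3(BJ)/def2-SVP in the gas phase for the dimethylcarbamoyl member, 19.5 kcal/mol, is higher than that for the fluoro member, 18.1 kcal/mol.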